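`FC(F)(F)[C:7]#[N+:3][S-:8].c1csc([CH:4]=[O:1])c1`

Notes on this step, starting from the drawing. C7 of the nitrile sulfide carries a trifluoromethyl group, and C4, the aldehyde carbon, carries a thiophene ring through the ring carbon next to the ring sulfur. The reaction as drawn: `FC(F)(F)[C:7]#[N+:3][S-:8].c1csc([CH:4]=[O:1])c1>>FC(F)(F)[C:7]1=[N:3][S:8][O:1][C@H:4]1c1cccs1`. The step drawn here, read from left to right, is a 1,3-dipolar cycloaddition of a nitrile sulfide to a carbonyl group. This way round is one of two ways in which these two partners could add; calculation alone does not settle which way such partners take in an experiment.

The left side has two separate molecules. The nitrile sulfide `FC(F)(F)[C:7]#[N+:3][S-:8]` is an open three-atom chain of C7, N3 and S8, with a formal plus on N3, a formal minus on S8, and C7-N3 drawn as a triple bond. The aldehyde `[O:1]=[CH:4]c1cccs1` has C4 double-bonded to O1. The right side has one molecule, `FC(F)(F)[C:7]1=[N:3][S:8][O:1][C@H:4]1c1cccs1`. It contains a five-membered ring made of two carbons, a nitrogen, a sulfur and an oxygen. Two bonds form: the new bond C7-C4 joins the carbon end of the chain to the aldehyde carbon, and the new bond S8-O1 joins the sulfur end of the chain to the aldehyde oxygen. C4-O1 drops to a single bond. C7-N3, a triple bond on the left, is a double bond on the right. The formal charges on N3 and S8 are gone from the product as drawn. C4 is a stereocentre on the right, drawn with a single configuration.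

Geometries, harmonic frequencies and energies are all computed at B3LYP-D3(BJ)/def2-SVP in the gas phase; both reaction energies are taken between the separate, relaxed molecules of the two sides, the reactant side's energy being taken off the product side's; throughout this class two molecules become one. The correction of this step is +2.8 kcal/mol: its reaction energy is -18.4 kcal/mol in electronic energy and -15.6 kcal/mol with zero-point energy. The correction is a change in zero-point energy, the energy that every vibration keeps even at absolute zero: where two molecules join, part of their translation and rotation turns into new vibrations, which add to the product side's zero-point energy. Over 22,029 computed steps of every class in which two molecules become one (up to 28 non-hydrogen atoms), the median of the corrections is +4.5 kcal/mol and four in five fall between +3.4 kcal/mol and +5.6 kcal/mol; a step of an unknown class can go by this: add 4.5 kcal/mol to its electronic reaction energy, give or take 1.1 kcal/mol. That count is mostly of cycloadditions, though, and a whole class of any kind can lie outside its margin. Within the class, over 63 counted steps, the correction has its median at +3.7 kcal/mol; +3.1 kcal/mol to +4.6 kcal/mol holds four of five; this step lies under that range. For a further step of the class: add 3.7 kcal/mol to its electronic reaction energy to obtain the one with zero-point energy; margin 0.9 kcal/mol, that range's farthest reach from its median; it is the correction's spread that the margin measures: how accurate the reaction energy is at this level is another matter. Worked on this step, the rule by the count of molecules gives -13.9 kcal/mol; computed: -15.6 kcal/mol; 1.7 kcal/mol apart, outside the count's margin of 1.1 kcal/mol. By the class's rule the estimate is -18.4 kcal/mol plus 3.7 kcal/mol, or -14.7 kcal/mol: a gap of 0.9 kcal/mol to the computed -15.6 kcal/mol, inside that rule's margin of 0.9 kcal/mol; the nearer estimate is the class's; since the class's margin is the longer side of the class's range, a step beyond the end nearer the median can still lie inside that margin. On the same geometries the more reliable ωB97M-V/def2-TZVP gives this step an electronic reaction energy of -31.7 kcal/mol.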